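`C1CC1[C:5]#[N+:6][N-:7][CH:9]=[CH2:1]`

A: Start with the groups. A cyclopropyl group sits on C5, the carbon at the end of the triple bond to N6. N6 carries the positive charge and N7 the negative one. N7 bears the vinyl group, with C9 double-bonded to the methylene end C1.

B: Draw the whole step for me.

A: Reactant to product, it runs `C1CC1[C:5]#[N+:6][N-:7][CH:9]=[CH2:1]>>C1CC1[C:5]1=[N:6][N:7]=[CH:9][CH2:1]1`.

B: Which bonds have to change?

A: C5-C1 forms, and that closes the ring. C9-C1 drops to a single bond, and N7-C9 rises to a double bond. C5-N6 is drawn triple on the left and double on the right. The product is a five-membered ring, and the three-membered ring of the cyclopropyl group stays as drawn.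

B: What do we call the step?

A: The step drawn here, read from left to right, is a 1,5-electrocyclisation of an N-vinyl nitrile imine.

B: Then the open questions are these. How high is the barrier? From where is it counted? Does the number move when the level of theory moves?

A: First the terms: unless something else is named, an energy here is an electronic energy at ωB97M-V/def2-TZVP on geometries from B3LYP-D3(BJ)/def2-SVP in the gas phase, and a barrier is counted from the reactant at its lowest located minimum. On those terms the calculation finds a barrier of 12.0 kcal/mol in electronic energy above the reactant at its lowest located minimum at ωB97M-V/def2-TZVP//B3LYP-D3(BJ)/def2-SVP in the gas phase.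

B: The reactant is one molecule, and the path has a minimum of its own at the reactant end. What does a count from that minimum give?

A: That count comes to a barrier of 12.8 kcal/mol in electronic energy above the minimum at the reactant end of the path at ωB97M-V/def2-TZVP//B3LYP-D3(BJ)/def2-SVP in the gas phase.

B: Now keep the geometries and change the level. What does each one give?

A: Side by side, the barrier in electronic energy above the reactant at its lowest located minimum in the gas phase, always with the saddle point and the minima on both sides as optimised at B3LYP-D3(BJ)/def2-SVP, comes to 16.5 kcal/mol at B3LYP-D3(BJ)/def2-SVP, 16.4 kcal/mol at B3LYP/6-31G(d), 16.3 kcal/mol at PBE0-D3(BJ)/def2-SVP, 14.6 kcal/mol at PBE0-D3(BJ)/def2-TZVP and 12.0 kcal/mol at ωB97M-V/def2-TZVP.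

B: Take each against the level of the geometry itself. What happens with the plain split-valence basis?

A: In electronic energy in the gas phase, the change from B3LYP-D3(BJ)/def2-SVP to B3LYP/6-31G(d)//B3LYP-D3(BJ)/def2-SVP moves the barrier, counted from the reactant at its lowest located minimum, by 0.1 kcal/mol, which counts as about the same.

B: And with the other functional on the original basis?

A: In electronic energy in the gas phase, the change from B3LYP-D3(BJ)/def2-SVP to PBE0-D3(BJ)/def2-SVP//B3LYP-D3(BJ)/def2-SVP moves the barrier, counted from the reactant at its lowest located minimum, by 0.2 kcal/mol, which counts as about the same.

B: And the last of the three?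

A: In electronic energy in the gas phase, the change from B3LYP-D3(BJ)/def2-SVP to PBE0-D3(BJ)/def2-TZVP//B3LYP-D3(BJ)/def2-SVP lowers the barrier, counted from the reactant at its lowest located minimum, by 1.9 kcal/mol.

B: Where does the step lead?

A: The step has a reaction energy of -49.3 kcal/mol in electronic energy between the minima at the two ends of the path at ωB97M-V/def2-TZVP//B3LYP-D3(BJ)/def2-SVP in the gas phase. It also has a reaction energy of -38.3 kcal/mol in electronic energy between the minima at the two ends of the path at B3LYP-D3(BJ)/def2-SVP in the gas phase.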